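Which bonds have to be broken and made when this molecule gives up its carbonyl group, `COC(=O)[C:7]1=[C:4](CC#N)[C@@H:1]2CC[C@H:5]1[C:6]2=[O:8]>>COC(=O)[C:7]1=[CH:5]CC[CH:1]=[C:4]1CC#N.[C-:6]#[O+:8]`?

The step drawn here, read from left to right, is a cheletropic loss of carbon monoxide from a cyclic ketone to a diene.

Take it slowly, bond by bond. Two bonds break, C1-C6 and C5-C6, and these are the two that tie the carbonyl carbon C6 to the rest of the reactant. The drawing marks no bond that forms between atoms previously unbonded. What it does show is four changes of bond order between atoms that stay bonded to each other. C1-C4 rises to a double bond, C7-C5 rises to a double bond, and C4-C7, the carbon-carbon double bond of the reactant, drops to a single bond. In the small fragment, C6-O8 rises to a triple bond, drawn with a formal negative charge on C6 and a formal positive charge on O8.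

Now the atoms around those bonds. The reactant is a bicyclic ketone. C1 and C5 are its two bridgeheads, each carrying one hydrogen, and three bridges run between them: C6 with its oxygen O8, the pair C4 and C7, and a pair of methylene groups. C4 carries a cyanomethyl group, and C7 carries a methyl ester group. The ring product is a six-membered ring of C1, C4, C7, C5 and the two methylene carbons, and the ends of its diene are C1 and C5, the two carbons that held C6.

The structures are the gas-phase ones throughout, and a solvent model is laid on them in single-point calculations; barriers are told in electronic energy, at B3LYP-D3(BJ)/def2-SVP; as its zero a barrier has the reactant at its lowest located minimum. This step has a barrier of 35.3 kcal/mol in the gas phase and one of 35.7 kcal/mol in a conductor-like polarizable continuum model of acetonitrile: a change of +0.4 kcal/mol. Looking at all 453 counted steps of this class, eight of ten shifts lie from +1.0 kcal/mol to +2.4 kcal/mol, around a median of +1.9 kcal/mol; this step, itself counted, lies below that span. If a further step of this class is in question, the barrier in the gas phase plus 1.9 kcal/mol serves as the estimate of the one in the conductor-like model of acetonitrile, the margin being 0.9 kcal/mol, the farthest that the span runs from its median; the margin tells how well the one medium's barrier can stand in for the other's, nothing on the continuum model's accuracy. This step's barrier by the rule is 35.3 kcal/mol plus 1.9 kcal/mol, which is 37.2 kcal/mol; computed in the conductor-like model of acetonitrile, the barrier is 35.7 kcal/mol; the two lie 1.5 kcal/mol apart, outside the margin; the barrier in the gas phase, left as it is, lies 0.4 kcal/mol from the value computed in the conductor-like model of acetonitrile: nearer than the rule's estimate.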